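`COC(C)(C)[C:1]#[CH:9].C[BH:8]C>>COC(C)(C)[C:1](=[CH2:9])[B:8](C)C`

`CC(C)(c1ccco1)[C:1]#[CH:9].C[BH:8]C>>CC(C)(c1ccco1)[C:1](=[CH2:9])[B:8](C)C`

The two reactions shown share their class: either one, taken from left to right as drawn, is a hydroboration of an alkyne by a free monomeric borane, boron and hydrogen adding to one side over four centres.

Both reactions use the same borane and the same kind of alkyne end. On the left-hand side of each stand two molecules: dimethylborane, with H8 on boron B8, and a terminal alkyne, with C9 as the end carbon and C1 as the inner alkyne carbon. C1 is bonded to a carbon that carries two methyl groups and a third group. On the right-hand side of each stands one molecule, an alkene with a methylene end at C9 and the dimethylboryl group on C1. The right-hand side has two bonds that the left-hand side lacks, C1-B8 and C9-H8. One bond of the left-hand side is gone, B8-H8. C1-C9 is drawn as a triple bond on the left and as a double bond on the right.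

The one group that differs is that third group. In the methoxy member it is a methoxy group, bonded through its oxygen. In the 2-furyl member it is a 2-furyl group, a five-membered ring with one oxygen, bonded through the ring carbon beside that oxygen. On both sides of each reaction it stands on the carbon next to C1, on no atom whose bonds change, with that one carbon between it and C1.

Which member has the lower, that is the more negative, reaction energy is said only for differences above 1.0 kcal/mol; what is compared throughout is the electronic reaction energy in the gas phase; either member's reaction energy is a difference between the separate, relaxed molecules of the two sides: right-hand side less left-hand side; the four numbers rest on the structures optimised at B3LYP-D3(BJ)/def2-SVP.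

Taken at B3LYP/def2-SVP, the reaction energy is -44.0 kcal/mol in the methoxy member's case and -42.3 kcal/mol in the 2-furyl member's; the two differ by 1.7 kcal/mol, with the methoxy member the lower.

The methoxy member has a reaction energy of -52.2 kcal/mol at B3LYP-D3(BJ)/def2-SVP, the 2-furyl member one of -51.7 kcal/mol; the two differ by 0.5 kcal/mol: too close to call.

Run the 2-furyl member's reaction forwards and the methoxy member's backwards, on paper: the energy of that exchange is the 2-furyl member's reaction energy less the methoxy member's.

Between B3LYP/def2-SVP and B3LYP-D3(BJ)/def2-SVP the shifts in reaction energy are -8.2 kcal/mol for the methoxy member, -9.4 kcal/mol for the 2-furyl member; the difference was +1.7 kcal/mol and becomes +0.5 kcal/mol: a change of 1.2 kcal/mol.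

For 75 pairs from 50 reactions of the class, this change of level shifts a reaction energy by 5.4 kcal/mol and the difference within a pair by 0.4 kcal/mol, median sizes; in eight pairs out of ten the difference changes by at most 1.4 kcal/mol; a lower member is named at B3LYP/def2-SVP in 52 pairs; at B3LYP-D3(BJ)/def2-SVP that member stays lower in 43, gives way in 2, and the call is too close in 7; this pair is part of that count.

On a further pair from this class, estimate the difference at B3LYP-D3(BJ)/def2-SVP by the one at B3LYP/def2-SVP; eight times out of ten the two lie within 1.4 kcal/mol; of the 52 ranked pairs the ranking survives in 43; single reaction energies are shifted at least twice as much, 5.4 kcal/mol against 0.4 kcal/mol in the median; the 1.4 kcal/mol reflects how the differences scatter, not how accurate either level is.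

This pair's own difference changes by 1.2 kcal/mol between the two settings, within the rule's 1.4 kcal/mol; the methoxy member lies lower at B3LYP/def2-SVP, while at B3LYP-D3(BJ)/def2-SVP no lower member can be named.

How often such an estimate holds was counted on some computed cases of the class; for further cases it may hold less often.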